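On seeing `[CH2:3](Oc1ccc(O)cc1)/[CH:7]=[CH:4]/C#Cc1cc(OC)c(O)cc1.c1cccc2C([N:8]([O:1])C(=O)c21)=O>>c1c(c(ccc1C#C/[CH:4]=[CH:7]/[CH:3]Oc1ccc(O)cc1)O)OC.O=C1[N:8]([OH:1])C(=O)c2c1cccc2` the forecaster thought that the C3-H3 bond should be unusually weak. This is a hydrogen atom transfer to the phthalimide N-oxyl radical. The forecaster was given the drawings, the bonds that change, the method and what was asked, and no number.

Let us read the board together. C3 carries H3 and the aryloxy oxygen, and it is joined to C7. C7 is double-bonded to C4, and C4 carries the alkyne. O1 is bonded to N8 in the phthalimide oxyl. The C3-H3 bond breaks and the new H3-O1 bond forms.

Now we follow the forecaster's thinking. It expected the radical left at C3 to be delocalised through C7 and C4 into the alkyne and the methoxyphenol ring. It also expected the lone pair of the neighbouring ether oxygen to donate into that radical. The forecaster reasoned that the new oxygen-hydrogen bond should be comparatively strong because the two carbonyl groups would withdraw electron density from the nitrogen-oxygen unit. Both points should make the step clearly exothermic. The forecaster reasoned that polar effects should help too. An electrophilic oxyl radical would prefer a hydridic carbon-hydrogen bond beside a bridging oxygen, and the transition state should gain some charge-transfer stabilisation.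

On the barrier, the forecaster reasoned that loss of zero-point energy in the stretching mode should lower it. Tightening at the transition state should raise the free energy slightly, and the forecaster expected these two effects to roughly offset one another. For the geometry, the forecaster reasoned that an exothermic step should have a somewhat early transition state. It also argued that an oxygen-hydrogen bond would be intrinsically shorter than a carbon-hydrogen bond. The forecaster concluded that H3 should stand a little closer to C3 than to O1, with the two distances close together.

We leave the forecast there and turn to the energies. Before any of them goes on the board, gas-phase free energy (low modes treated after Grimme, at 298 K and 1 atm) is meant, measured from the partners' complex. The source of energies and structures is the neural network potential OrbMol v2. The potential imitates ωB97M-V with def2-TZVPD. Every electronic energy carries a correction from a small network taught on like steps at the potential's target DFT level.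

We write a 16.9 kcal/mol barrier next to the transition state. The blind forecast of 10.0 kcal/mol for the barrier proved 6.9 kcal/mol too low. Beside it we write a reaction energy of -8.4 kcal/mol, between the minima at either end, with the products together as one complex. Only one starting conformer and arrangement of the partners was followed.

Now the bonds, beginning with the frame around the hydrogen. On the chain we read C7-C3 measuring 1.50 Å at the path's start, C7-C3 measuring 1.45 Å at the transition state and C7-C3 measuring 1.36 Å at the end of the path. The neighbouring carbon-carbon bond gives C4-C7 at 1.33 Å at the start of the path, C4-C7 measuring 1.35 Å at the saddle and C4-C7 measuring 1.41 Å at the path's product end. The phthalimide oxyl contributes N8-O1 measuring 1.25 Å at the reactant end, N8-O1 measuring 1.31 Å at the transition state and N8-O1 measuring 1.37 Å at the product end of the path.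

On the carbon side of the hydrogen we have a C3-H3 length of 1.10 Å at the start of the path and C3-H3 measuring 1.28 Å at the transition state. The guess of 1.25 Å for C3-H3 was 0.03 Å too short. On the oxygen side we set H3-O1 measuring 0.97 Å at the end of the path beside H3-O1 measuring 1.32 Å in the transition state. The forecast of 1.29 Å for H3-O1 ended up 0.03 Å too short. Thermal terms come from the potential without the correction.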